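`C[n:1]1[n:3][n:8][c:9](-c2ccc(Cl)cc2)[n:6]1`

Two bonds have to break, C9-N8 and N1-N3, in `C[n:1]1[n:3][n:8][c:9](-c2ccc(Cl)cc2)[n:6]1>>C[N-:1][N+:6]#[C:9]c1ccc(Cl)cc1.[N:3]#[N:8]`. As drawn, from left to right, this step is a loss of dinitrogen from a 2-substituted tetrazole to a nitrile imine. The reactant `C[n:1]1[n:3][n:8][c:9](-c2ccc(Cl)cc2)[n:6]1` is a five-membered ring of four nitrogens and one carbon, running N1, N3, N8, C9, N6 and back to N1. N1 carries the methyl group, and C9 carries a phenyl ring with a chlorine para to C9; N3, N8 and N6 carry no substituent. N3 and N8 are neighbours, each held to the rest of the ring by one bond, and they leave as the dinitrogen `[N:3]#[N:8]`, in which N3-N8 is a triple bond. The other product, `C[N-:1][N+:6]#[C:9]c1ccc(Cl)cc1`, is an open chain of N1, N6 and C9. In it, N1 bears the methyl group and a formal negative charge, N6 stands in the middle with a formal positive charge, C9-N6 is a triple bond, and C9 bears the chlorophenyl group. Every barrier here is an electronic energy at B3LYP-D3(BJ)/def2-SVP; no structure was relaxed in a solvent model: each such model acts on the gas-phase geometries as they are; as its zero a barrier has the reactant at its lowest located minimum. In the gas phase this step's barrier is 44.4 kcal/mol; in a conductor-like polarizable continuum model of toluene it is 46.2 kcal/mol; the shift with the change of medium is +1.8 kcal/mol. Taking the 274 counted steps of the class together, the shift of the barrier has +1.7 kcal/mol as its median and +0.6 kcal/mol to +2.0 kcal/mol as the span of eight in ten; this step is one of the counted; it lies within that span. When a further step of the class is taken up, the class's rule gives that step's barrier in the conductor-like model of toluene as the one in the gas phase plus 1.7 kcal/mol, in most cases within 1.1 kcal/mol, the farthest that the span runs from its median; that margin is on the change of medium alone; the margin of this class is larger than half of its median shift (1.1 kcal/mol against 1.7 kcal/mol): in eight of ten counted steps the barrier shifts the same way, by +0.6 kcal/mol at one end and +2.0 kcal/mol at the other. With this step's own numbers the rule reads 44.4 kcal/mol plus 1.7 kcal/mol, or 46.1 kcal/mol, while the conductor-like model of toluene gives 46.2 kcal/mol, so that 0.1 kcal/mol lies between the two, inside the margin; had nothing been added, 1.8 kcal/mol would lie between the two.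

How often such an estimate holds was counted on some computed cases of the class; for further cases it may hold less often.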